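Let us put one structure on the board, `FC(F)(F)[C:8]([CH2:6][C@@H:9](c1ccccc1)[CH:2]=[CH2:4])=[CH2:1]`, and note that all four paths leave from it. Reading along the chain, we find C1 doubly bonded to C8, which carries the trifluoromethyl group. C8 is joined to C6, C6 to C9, and C9 to C2, which is doubly bonded to C4. C9 also carries the phenyl group and one hydrogen. That gives us a chain of six carbons with a double bond at each end.

Now we connect the ends. C4-C1 forms and C9-C6 breaks. C2-C9 rises to a double bond, and C6-C8 rises to a double bond. C4-C2 drops to a single bond, and C8-C1 drops to a single bond. Written out for the boat Z-alkene path, the whole change is `FC(F)(F)[C:8]([CH2:6][C@@H:9](c1ccccc1)[CH:2]=[CH2:4])=[CH2:1]>>FC(F)(F)[C:8](=[CH2:6])[CH2:1][CH2:4]/[CH:2]=[CH:9]\c1ccccc1`. In the product, C1 and C4 are the two methylene carbons of a new link, C6 is a methylene end on C8, and C9 has become an alkene carbon bearing the phenyl group.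

So the list of bonds is one and the same for all four paths, and the difference lies in two names. At the transition state the reacting atoms form a ring of six, and this ring is a boat on two paths and a chair on the other two. The new alkene also comes in two forms, the E-alkene `C=C(CC/C=C/c1ccccc1)C(F)(F)F` and the Z-alkene `C=C(CC/C=C\c1ccccc1)C(F)(F)F`. Crossing the two names gives us our four paths. What do the four transition states look like, how high is each barrier, and does anything in the geometry go along with the barrier?

We watch the same two bonds each time, C4-C1 and C9-C6. By bond order is meant the Wiberg bond order in the IAO basis, at B3LYP-D3(BJ)/def2-SVP. We take the boats to begin with. The calculation places C4-C1 at 2.28 Å and C9-C6 at 2.24 Å at the transition state of the boat Z-alkene path. On average the two forming and breaking bonds stand at 48% of their change in bond order. Which of the two bonds has come further? C9-C6 is further along than C4-C1 at the transition state of the boat Z-alkene path.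

The other boat structure has C4-C1 at 2.29 Å and C9-C6 at 2.21 Å at the transition state of the boat E-alkene path. On average the two forming and breaking bonds stand at 47% of their change in bond order, and C9-C6 is further along than C4-C1 at the transition state of the boat E-alkene path.

Now the chairs. For the two distances, C4-C1 at the transition state of the chair E-alkene path, 2.16 Å, is longer than C9-C6, 2.07 Å. On average the two forming and breaking bonds stand at 46% of their change in bond order at the transition state of the chair E-alkene path. In the other chair structure, C4-C1 at the transition state of the chair Z-alkene path, 2.15 Å, is longer than C9-C6, 2.09 Å. On average the two forming and breaking bonds stand at 47% of their change in bond order at the transition state of the chair Z-alkene path. Where do these four saddle points stand between reactant and product? The transition state is central in all four paths.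

Now for the energies. What follows is electronic energy at ωB97M-V/def2-TZVP on geometries from B3LYP-D3(BJ)/def2-SVP in the gas phase wherever nothing else is named, with each barrier counted from the reactant at its lowest located minimum. How do the two product alkenes stand against the reactant? For the Z-alkene the calculation gives a reaction energy of -1.4 kcal/mol in electronic energy between the separate, relaxed molecules of the two sides at ωB97M-V/def2-TZVP//B3LYP-D3(BJ)/def2-SVP in the gas phase on the boat Z-alkene path. For the E-alkene we get a reaction energy of -2.4 kcal/mol in electronic energy between the separate, relaxed molecules of the two sides at ωB97M-V/def2-TZVP//B3LYP-D3(BJ)/def2-SVP in the gas phase on the chair E-alkene path.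

And how high is each barrier? The calculation lines up the four paths in rising order of the barrier in electronic energy above the reactant at its lowest located minimum at ωB97M-V/def2-TZVP//B3LYP-D3(BJ)/def2-SVP in the gas phase: the chair E-alkene path, 33.7 kcal/mol; the chair Z-alkene path, 38.4 kcal/mol; the boat E-alkene path, 42.0 kcal/mol; the boat Z-alkene path, 46.2 kcal/mol. Between the two chair structures, the chair E-alkene path is favoured over the chair Z-alkene path, of the paths computed. In numbers, the barrier in electronic energy above the reactant at its lowest located minimum at ωB97M-V/def2-TZVP//B3LYP-D3(BJ)/def2-SVP in the gas phase of the chair Z-alkene path lies 4.7 kcal/mol above that of the chair E-alkene path. For the two E-alkene paths, with their different ring shapes, the barrier in electronic energy above the reactant at its lowest located minimum at ωB97M-V/def2-TZVP//B3LYP-D3(BJ)/def2-SVP in the gas phase of the boat E-alkene path lies 8.3 kcal/mol above that of the chair E-alkene path.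

What sets the four transition states apart? We can ask how evenly the forming and the breaking bond share the change. The computed values run in rising order of the synchronicity at the transition state: the boat Z-alkene path, 0.73, and the boat E-alkene path, 0.75, about the same; the chair E-alkene path, 0.91, and the chair Z-alkene path, 0.91, about the same. For the forming bond by itself, in rising order of the length of C4-C1 at the transition state: the chair Z-alkene path, 2.15 Å, and the chair E-alkene path, 2.16 Å, about the same; the boat Z-alkene path, 2.28 Å, and the boat E-alkene path, 2.29 Å, about the same. Does the C4-C1 distance at the transition state go along with the barrier?

Among the four paths, in every pair that differs in both, the lower barrier in electronic energy above the reactant at its lowest located minimum at ωB97M-V/def2-TZVP//B3LYP-D3(BJ)/def2-SVP in the gas phase goes with the shorter C4-C1 distance at the transition state; in two further pairs the barrier differs though that distance does not.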